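In `C/[CH:6]=[CH:8]/[CH:7]=[CH2:1].O=C[C:9]#[C:5]c1ccccc1>>C[C@H:6]1[CH:8]=[CH:7][CH2:1][C:9](C=O)=[C:5]1c1ccccc1`, the bonds that have to be made are C1-C9 and C6-C5, and what has to be broken is one bond each out of the double bonds C1-C7 and C8-C6 and the triple bond C9-C5. As drawn, from left to right, this step is a Diels-Alder reaction with an alkyne as the dienophile. Turning an acyl group about its bond to the alkyne carbon can give more than one saddle point, and only one of them is given here, so its barrier is not shown to be the lowest; a check of eight reactions of amide, aldehyde, trifluoromethyl ketone and diester alkynes (b3lyp-d3bj with def2-svp, up to five starts each) found two to four, the two lowest about the same in height on six, close on two. One molecule, `[CH2:1]=[CH:7]/[CH:8]=[CH:6]/C`, is an open chain of five carbons whose two double bonds are joined through the single bond C7-C8. C1 is a methylene end of that chain. C6, at its other reacting end, carries a methyl group and one hydrogen, and the inner carbons C7 and C8 carry one hydrogen each. The other molecule, `O=C[C:9]#[C:5]c1ccccc1`, has its triple bond between C9, which carries an aldehyde group, and C5, which carries a phenyl ring. As drawn, the methylene end C1 bonds to the aldehyde-bearing C9, and the methyl-bearing C6 bonds to the phenyl-bearing C5. C7-C8 rises to a double bond. What is new in the product, `C[C@H:6]1[CH:8]=[CH:7][CH2:1][C:9](C=O)=[C:5]1c1ccccc1`, is a six-membered carbon ring, closed by C1-C9 and C6-C5, with double bonds at C7-C8 and C9-C5. C1 is now a ring methylene, and C6 is a ring carbon bearing the methyl group and one hydrogen, a stereocentre drawn with a single configuration. Electronic energies in the gas phase, barriers from the separated molecules; both levels on geometries from B3LYP-D3(BJ)/def2-SVP. 19.1 kcal/mol at M06-2X/def2-TZVP, 19.8 kcal/mol at ωB97M-V/def2-TZVP: this step's barrier moves by +0.7 kcal/mol between the two. For that change the class's median is +0.2 kcal/mol over 377 steps computed alike; eight of ten lie between -0.3 kcal/mol and +0.7 kcal/mol; this step lies at the upper edge of that span. Little comes from the class's median move, +0.2 kcal/mol, so look to the allowance; for a next step of this class computed alike, add the class's median to its barrier at M06-2X/def2-TZVP and allow 0.5 kcal/mol either way for the barrier at ωB97M-V/def2-TZVP: eight of ten or more of the counted steps lay inside. The bare distance between this step's two barriers is 0.7 kcal/mol; counting the median in, the sum is 19.3 kcal/mol, the distance 0.5 kcal/mol: within the allowance. The 377 steps counted include this step.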